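`[CH:3]#[N+:8][O-:6].c1ccc([C:5](c2ncco2)=[O:2])cc1`

The ring first: five atoms, C3, N8, O6, C5 and O2. Three of them are the chain C3, N8, O6 of the small molecule, and two are the carbonyl carbon and oxygen of the ketone, whose C5 carries a phenyl ring and a second, five-membered ring. For the hydrogen member the reaction as drawn is `[CH:3]#[N+:8][O-:6].c1ccc([C:5](c2ncco2)=[O:2])cc1>>c1ccc([C@:5]2(c3ncco3)[O:6][N:8]=[CH:3][O:2]2)cc1`. Two bonds form, C3-O2 and O6-C5, while O2-C5 drops to a single bond and C3-N8 drops from a triple to a double bond. The drawn product is a five-membered ring, and C5 ends up with four single bonds.

The chloro member has chlorine on C3 in place of that hydrogen, `[O-:6][N+:8]#[C:3]Cl`, and the ketone stays as it was. Its product is `Cl[C:3]1=[N:8][O:6][C@:5](c2ccccc2)(c2ncco2)[O:2]1`. The group that varies sits directly on a reacting atom: C3 is one end of the new C3-O2 bond.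

Open questions for these notes. What does the change on C3 do to the barrier? What happens at C3-O2, right at the changed atom? What happens at O6-C5, at the other end of the chain? How evenly do the two new bonds change, and where does each member end up?

Energies need a convention: unless the sentence names something else, read every energy as electronic energy at ωB97M-V/def2-TZVP on geometries from B3LYP-D3(BJ)/def2-SVP in the gas phase and every barrier as measured from the separated molecules. Here the calculation finds that from the hydrogen member to the chloro member the barrier in electronic energy above the separated molecules at ωB97M-V/def2-TZVP//B3LYP-D3(BJ)/def2-SVP in the gas phase goes down by 6.3 kcal/mol, from 16.6 kcal/mol to 10.3 kcal/mol.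

Now the transition states, bond by bond, beginning at the changed atom. In the computed geometries, for the bond on the changed atom, C3-O2 at the transition state of the chloro member, 1.89 Å, is longer than that bond at the transition state of the hydrogen member, 1.85 Å. For the other new bond, O6-C5 at the transition state of the chloro member, 2.34 Å, is shorter than that bond at the transition state of the hydrogen member, 2.38 Å.

Next, the two new bonds against each other within one structure. O6-C5 at the transition state of the hydrogen member, 2.38 Å, is longer than C3-O2, 1.85 Å, and O6-C5 at the transition state of the chloro member, 2.34 Å, is longer than C3-O2, 1.89 Å.

Lengths are one measure, bond orders another. By bond order is meant the Wiberg bond order in the IAO basis, at B3LYP-D3(BJ)/def2-SVP. How far have the two forming bonds come at these saddle points? The mean share of their change in bond order that the two forming bonds have made at the transition state of the hydrogen member, 29%, and that at the transition state of the chloro member, 27%, are about the same, and the transition state is early in both members.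

How evenly do they change? The synchronicity at the transition state of the hydrogen member, 0.72, is smaller than that at the transition state of the chloro member, 0.79.

Where does each member end up, measured against its separate starting molecules? In the calculation, the reaction energy in electronic energy between the separate, relaxed molecules of the two sides at ωB97M-V/def2-TZVP//B3LYP-D3(BJ)/def2-SVP in the gas phase for the hydrogen member, -33.2 kcal/mol, is higher than that for the chloro member, -42.4 kcal/mol.

A second pair of barriers belongs in these notes: the barrier in electronic energy above the separated molecules at B3LYP-D3(BJ)/def2-SVP in the gas phase for the chloro member, 6.5 kcal/mol, is lower than that for the hydrogen member, 12.3 kcal/mol.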